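I start with the drawing. `CC(=O)OC[C:4]1=[CH:6][N:7](C)[C:2](=[O:1])[C:8]1=[O:3]>>CC(=O)OC[C:4](/[CH:6]=[N:7]/C)=[C:8]=[O:3].[C-:2]#[O+:1]` The ring of the reactant has five atoms: C2, C8, C4, C6 and N7. C2 carries O1 as a carbonyl group and sits between N7 and C8. C8 carries O3, also as a carbonyl group, and is joined to C4. N7 carries a methyl group. C4 carries the acetoxymethyl side chain and is double-bonded to C6, which holds the one ring hydrogen.

As drawn, from left to right, this step is a loss of carbon monoxide from a pyrrole-2,3-dione to an imidoylketene.

Now I read the changes off the two sides. N7-C2 breaks. C2-C8 breaks. Those are the two bonds that go, and both belong to C2. C2 leaves with O1 as carbon monoxide, and C2-O1 rises to a triple bond. C4-C6 drops to a single bond. N7-C6 rises to a double bond. C8-C4 rises to a double bond. C8 keeps O3. The methyl group stays on N7, and the side chain stays on C4.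

That is all the drawing gives me. How high is the saddle point of this step? How far does that number differ from level to level? And how far does the reaction energy differ?

I fix the terms. The level is B3LYP-D3(BJ)/def2-SVP in the gas phase, the energies are given in electronic energy and a barrier is counted from the reactant at its lowest located minimum, unless something else is named. The saddle point and the minima on both sides were optimised at B3LYP-D3(BJ)/def2-SVP, and each other level is a single point on those structures.

I take the shifts one at a time. With B3LYP-D3(BJ)/def2-SVP as the reference, B3LYP/6-31G(d)//B3LYP-D3(BJ)/def2-SVP gives a barrier, counted from the reactant at its lowest located minimum, that is 2.7 kcal/mol lower, in electronic energy in the gas phase. I move on to the second single point. With B3LYP-D3(BJ)/def2-SVP as the reference, B3LYP-D3(BJ)/6-31G(d)//B3LYP-D3(BJ)/def2-SVP gives a barrier, counted from the reactant at its lowest located minimum, that is 2.7 kcal/mol lower, in electronic energy in the gas phase.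

Now I write down the barriers themselves. One set of structures, the saddle point and the minima on both sides as optimised at B3LYP-D3(BJ)/def2-SVP, gives a barrier in electronic energy above the reactant at its lowest located minimum in the gas phase of 44.8 kcal/mol at B3LYP-D3(BJ)/def2-SVP, 42.1 kcal/mol at B3LYP/6-31G(d) and 42.1 kcal/mol at B3LYP-D3(BJ)/6-31G(d).

Now the reaction energies, with the levels in the same order. I begin with a 38.6 kcal/mol reaction energy between the separate, relaxed molecules of the two sides, in electronic energy at B3LYP-D3(BJ)/def2-SVP in the gas phase. Next comes a 32.7 kcal/mol reaction energy between the separate, relaxed molecules of the two sides, in electronic energy at B3LYP/6-31G(d)//B3LYP-D3(BJ)/def2-SVP in the gas phase. I close with a 36.5 kcal/mol reaction energy between the separate, relaxed molecules of the two sides, in electronic energy at B3LYP-D3(BJ)/6-31G(d)//B3LYP-D3(BJ)/def2-SVP in the gas phase. Outside that comparison, for steps of this kind the more reliable ωB97M-V/def2-TZVP puts the reaction energy about 8 kcal/mol lower than B3LYP-D3(BJ)/6-31G(d) does, which would make it about +28 kcal/mol for this step.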